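`C[C:8]([CH:7]=[CH2:1])=[CH2:2].N#C[C:3]#[CH:6]>>C[C:8]1=[CH:7][CH2:1][C:3](C#N)=[CH:6][CH2:2]1`

`C[Si](C)(C)[C:8]([CH:7]=[CH2:1])=[CH2:2].N#C[C:3]#[CH:6]>>C[Si](C)(C)[C:8]1=[CH:7][CH2:1][C:3](C#N)=[CH:6][CH2:2]1`

Each of the two reactions drawn here, read from left to right, is a Diels-Alder reaction with an alkyne as the dienophile.

Same in the methyl member and the trimethylsilyl member: the dienophile, a terminal alkyne with its triple bond between C3 and C6, where C6 carries a hydrogen and C3 carries the cyano group. Same too is the diene skeleton, a chain of four carbons with double bonds at C1-C7 and C8-C2 and the single bond C7-C8 between them; C1 and C2 are the methylene ends. Bonds, for both: C1-C3 forms and C2-C6 forms, two new bonds, and no bond breaks as drawn. C1-C7 drops to a single bond, C8-C2 drops to a single bond, C7-C8 rises to a double bond, and the triple bond C3-C6 becomes a double bond. The one change between the members is the group on C8: a methyl group in the methyl member, a trimethylsilyl group, attached through silicon, in the trimethylsilyl member. C8 is an inner carbon of the diene. It gains no new bond to a further atom, and it is the direct neighbour of C2, which does. Each product is a six-membered ring with the atom sequence C1, C3, C6, C2, C8, C7, the cyano group on C3 and the varied group on C8.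

A gap is called only where it is larger than 1.0 kcal/mol; either member's barrier starts from the separated molecules; both media use one set of geometries, optimised in the gas phase; the kind of energy and the level stay the same throughout: electronic energy, at B3LYP-D3(BJ)/def2-SVP. In the gas phase the calculation gives 13.3 kcal/mol for the methyl member and 11.5 kcal/mol for the trimethylsilyl member: the two lie 1.8 kcal/mol apart, and the trimethylsilyl member has the lower barrier. In a conductor-like polarizable continuum model of acetonitrile one finds a barrier of 12.3 kcal/mol for the methyl member and of 10.7 kcal/mol for the trimethylsilyl member; between the two lies a gap of 1.6 kcal/mol, the trimethylsilyl member being the lower. With the change of medium the methyl member's barrier moves by -1.0 kcal/mol and the trimethylsilyl member's by -0.8 kcal/mol; the trimethylsilyl member's barrier less the methyl member's makes a gap of -1.8 kcal/mol before the change and of -1.6 kcal/mol after, a move of 0.2 kcal/mol. Across 195 counted pairs of 214 reactions in this class, a gap moves by 0.5 kcal/mol in the median where a barrier moves by 0.7 kcal/mol (sizes alone), and by 0.9 kcal/mol or less in eight pairs of ten; where the gap is called in the gas phase, in 122 pairs, the order holds in the conductor-like model of acetonitrile in 108, turns in none and is too close to call in 14; this pair is among those counted. Should a further pair of this class come up, carry the gap over from the gas phase to the conductor-like model of acetonitrile unchanged and allow 0.9 kcal/mol, which covers eight cases of ten; a single barrier moves further, though by less than twice as much: 0.7 kcal/mol in the median against 0.5 kcal/mol; the 0.9 kcal/mol comes from the spread of the gaps' moves and says nothing of the error of the continuum model. This pair's own move of the gap, 0.2 kcal/mol, lies within the 0.9 kcal/mol that covers eight cases of ten; the trimethylsilyl member has the lower barrier in the gas phase and in the conductor-like model of acetonitrile alike: the order holds.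

How often such an estimate holds was counted on some computed cases of the class; for further cases it may hold less often.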